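The bonds to be made in `C[C:6]#[N+:1][CH2-:5].CS[C:9]#[CH:7]>>CS[C:9]1=[CH:7][C:6](C)=[N:1][CH2:5]1` are C6-C7 and C5-C9. As drawn, neither partner loses a bond outright: C7-C9, a triple bond in `[CH:7]#[C:9]SC`, stands as a double bond in `CS[C:9]1=[CH:7][C:6](C)=[N:1][CH2:5]1`, and N1-C6 likewise goes from a triple bond to a double bond. The product is a five-membered ring. In `[CH2-:5][N+:1]#[C:6]C`, C5 is the methylene end, C6 is the carbon that carries the methyl group, and N1 stands between them. The second reaction of the pair keeps `[CH2-:5][N+:1]#[C:6]C` and replaces `[CH:7]#[C:9]SC` with `[CH:7]#[C:9]OCC`: the methylthio group on C9 gives way to an ethoxy group, and nothing else is touched. C9 is one of the atoms that gains a bond, the one at the end of C5-C9. The varied group sits directly on that atom, while C7, which carries a hydrogen, lies next to it. How high is the barrier in each member? How far does the replacement reach at the transition state: to C5-C9 alone, or also to C6-C7? Where does each member end?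

As the convention for all that comes, unless something else is named, barriers are counted from the separated molecules and given in electronic energy, in the gas phase, at ωB97M-V/def2-TZVP//B3LYP-D3(BJ)/def2-SVP. In the calculation, going from the methylthio member to the ethoxy member raises the barrier in electronic energy above the separated molecules at ωB97M-V/def2-TZVP//B3LYP-D3(BJ)/def2-SVP in the gas phase by 3.4 kcal/mol, from 4.8 kcal/mol to 8.2 kcal/mol.

Each member now has its transition state examined, and the bond to take up is C5-C9, which ends on the carrier of the varied group. C5-C9 at the transition state of the methylthio member, 2.68 Å, is longer than that bond at the transition state of the ethoxy member, 2.40 Å. How far has that bond come? By bond order is meant the Wiberg bond order in the IAO basis, at B3LYP-D3(BJ)/def2-SVP. On that measure, the share of its change in bond order that C5-C9 has made at the transition state of the methylthio member, 14%, is smaller than that at the transition state of the ethoxy member, 20%. The bond to take up next is C6-C7, which ends on C7, the neighbour of C9. At this bond, C6-C7 at the transition state of the ethoxy member, 2.60 Å, is longer than that bond at the transition state of the methylthio member, 2.39 Å. Its progress is a separate question: the share of its change in bond order that C6-C7 has made at the transition state of the methylthio member, 19%, and that at the transition state of the ethoxy member, 15%, are about the same.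

Within a single structure the two new bonds can also be set against each other. For the distances, C6-C7 at the transition state of the methylthio member, 2.39 Å, is shorter than C5-C9, 2.68 Å, and C6-C7 at the transition state of the ethoxy member, 2.60 Å, is longer than C5-C9, 2.40 Å. In terms of progress, C5-C9 and C6-C7 are about equally far along at the transition state of the ethoxy member. Placed on the path as a whole, the transition state is early in both members.

Beyond the transition state the path runs on to the ring, and there the reaction energy in electronic energy between the separate, relaxed molecules of the two sides at ωB97M-V/def2-TZVP//B3LYP-D3(BJ)/def2-SVP in the gas phase for the methylthio member, -100.2 kcal/mol, is higher than that for the ethoxy member, -108.5 kcal/mol. The calculation also sets the two barriers side by side on a second footing: the barrier in electronic energy above the separated molecules at B3LYP-D3(BJ)/def2-SVP in the gas phase for the ethoxy member, 6.2 kcal/mol, is higher than that for the methylthio member, 1.9 kcal/mol.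

And the C6-C7 distance at the transition state: does it go along with the barrier in this pair?

In this pair the lower barrier in electronic energy above the separated molecules at ωB97M-V/def2-TZVP//B3LYP-D3(BJ)/def2-SVP in the gas phase goes with the shorter C6-C7 distance at the transition state.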